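`NC(=O)c1c[cH:11][cH:8][cH:1][c:10]1[O:4][CH2:2][CH:9]=[CH2:7]`

Two bonds define this step: C1-C7 forms and O4-C2 breaks. In the reactant `NC(=O)c1c[cH:11][cH:8][cH:1][c:10]1[O:4][CH2:2][CH:9]=[CH2:7]`, the ether oxygen O4 sits on ring carbon C10 and carries the allyl chain through C2, with C9 in the middle and C7 as the terminal methylene carbon. C1 is the ring carbon next to C10 that bears a hydrogen; the other neighbour of C10 holds the carboxamide group. In the product `NC(=O)C1=C[CH:11]=[CH:8][C@@H:1]([CH2:7][CH:9]=[CH2:2])[C:10]1=[O:4]`, the allyl chain is attached to C1 through C7. The remaining changes can be read from the drawn structures. C10-O4 rises to a double bond, giving a ketone. C2-C9 rises to a double bond, while C9-C7 drops to a single bond. C1 becomes a saturated stereocentre, and the six-membered carbocycle is drawn as a cyclohexadienone. At the saddle point, six of the eight labelled atoms form a ring, in a boat shape, and a bond that changes lies outside that ring.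

The saddle point and the minima on both sides were optimised at B3LYP-D3(BJ)/def2-SVP in the gas phase; every other level discussed here is a single point on those geometries. A barrier quoted for this rearrangement is a barrier at some level. How high is it at the geometry's own level, and what does each of the other levels give? What does the dispersion term contribute? On conventions, what follows is electronic energy at B3LYP-D3(BJ)/def2-SVP in the gas phase wherever nothing else is named, with each barrier counted from the reactant at its lowest located minimum.

For the barriers, with the saddle point and the minima on both sides kept as optimised at B3LYP-D3(BJ)/def2-SVP, the barrier in electronic energy above the reactant at its lowest located minimum in the gas phase comes to 32.2 kcal/mol at B3LYP-D3(BJ)/def2-SVP, 37.1 kcal/mol at B3LYP/def2-SVP, 30.5 kcal/mol at B3LYP-D3(BJ)/6-31G(d) and 36.2 kcal/mol at PBE0-D3(BJ)/def2-SVP.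

The reaction energies are treated separately. At the geometry's own level the step has a reaction energy in electronic energy between the separate, relaxed molecules of the two sides at B3LYP-D3(BJ)/def2-SVP in the gas phase that comes to 6.4 kcal/mol. Leaving out the dispersion term yields a reaction energy in electronic energy between the separate, relaxed molecules of the two sides at B3LYP/def2-SVP//B3LYP-D3(BJ)/def2-SVP in the gas phase that comes to 7.7 kcal/mol. With the other basis set the calculation finds a reaction energy in electronic energy between the separate, relaxed molecules of the two sides at B3LYP-D3(BJ)/6-31G(d)//B3LYP-D3(BJ)/def2-SVP in the gas phase that comes to 5.4 kcal/mol. The remaining level returns a reaction energy in electronic energy between the separate, relaxed molecules of the two sides at PBE0-D3(BJ)/def2-SVP//B3LYP-D3(BJ)/def2-SVP in the gas phase that comes to 5.8 kcal/mol.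

What is shown is confined to these levels and this one saddle point. As for the shifts against the geometry's own level, at B3LYP-D3(BJ)/def2-SVP, in electronic energy, the D3(BJ) dispersion term lowers the barrier, counted from the reactant at its lowest located minimum, by 4.9 kcal/mol. For the change of basis set, going from B3LYP-D3(BJ)/def2-SVP to B3LYP-D3(BJ)/6-31G(d)//B3LYP-D3(BJ)/def2-SVP, in electronic energy in the gas phase, lowers the barrier, counted from the reactant at its lowest located minimum, by 1.7 kcal/mol. Finally, going from B3LYP-D3(BJ)/def2-SVP to PBE0-D3(BJ)/def2-SVP//B3LYP-D3(BJ)/def2-SVP, in electronic energy in the gas phase, raises the barrier, counted from the reactant at its lowest located minimum, by 4.1 kcal/mol.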